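`C/N=C1/C[O:4][CH2:6][O:5]1`

Two ring oxygens, O4 and O5, sit directly on the reacting carbon C6 in this step: `C/N=C1/C[O:4][CH2:6][O:5]1>>C/N=C1/C[O+:4]=[C-:6][O:5]1.[H][H]`. In this step a hydrogen-hydrogen bond forms, two carbon-hydrogen bonds break and a carbon-oxygen single bond becomes a double bond; the steps of its class, steps that start from one molecule, taken from two public data sets and computed anew, all share this pattern of bonds between the same elements. The class takes in which changing bonds share an atom and leaves out all else in a structure; in size the members go up to 8 non-hydrogen atoms.

The reactant `C/N=C1/C[O:4][CH2:6][O:5]1` is a single molecule built on a five-membered ring of two oxygens and three carbons. One ring carbon is a methylene group bonded to O4. The next ring carbon is bonded to O5 and bears a carbon-nitrogen double bond outside the ring, and that nitrogen carries a methyl group. The third ring carbon is C6, which lies between O4 and O5 and bears two hydrogens, H6a and H6b. Both of the bonds that break start from this one carbon: C6-H6a breaks and C6-H6b breaks. The new bond H6a-H6b forms between the two departing hydrogens, giving `[H][H]`. O4-C6 rises to a double bond. At the saddle point, C6, H6a and H6b form a three-membered ring, and O4 and O5 lie outside it. In the product `C/N=C1/C[O+:4]=[C-:6][O:5]1`, C6 bears no hydrogen and carries a formal negative charge, while O4 carries a formal positive charge.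

In this class one molecule passes through the saddle point; level, geometries and harmonic frequencies: B3LYP-D3(BJ)/def2-SVP, gas phase; both barriers count from the minimum at the reactant end of the path. Zero-point energy is what a molecule's vibrations keep at absolute zero; a barrier takes in its change from starting point to saddle point. With zero-point energy the barrier of this step reads 75.9 kcal/mol, in electronic energy 82.1 kcal/mol: they differ by the correction, -6.2 kcal/mol. -6.6 kcal/mol is the median correction over 64 of the class's steps, and -7.0 kcal/mol to -6.3 kcal/mol holds four in five of them; the step told here lies over that range. An estimate for a further step of the class: its electronic barrier with 6.6 kcal/mol taken off, give or take 0.4 kcal/mol; at least four counted steps in five bear that out. For this step the median correction gives 75.5 kcal/mol, the computed barrier 75.9 kcal/mol: a gap of 0.4 kcal/mol, inside the margin; the margin is the longer of that range's two sides from the median, so a step beyond the end nearer the median can still lie inside it.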